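A: To see which bonds are made and broken, take the step as drawn: `C/[CH:4]=[CH:9]/[CH-:3][N+:6](c1c(F)c(F)c(F)c(F)c1F)=[CH2:7]>>C[C@@H:4]1[CH2:7][N:6](c2c(F)c(F)c(F)c(F)c2F)[CH:3]=[CH:9]1`. C7-C4 forms, and nothing is drawn as breaking. N6-C7 drops to a single bond, C9-C4 drops to a single bond, and C3-C9 rises to a double bond.

B: And what does that leave on the product side?

A: A ring of five atoms: N6, C7, C4, C9 and C3. The methyl group stands on C4 and the pentafluorophenyl group on N6.

B: What name does the step carry?

A: As drawn, from left to right, this step is a 1,5-electrocyclisation of a C-vinyl azomethine ylide.

B: Where were the structures found?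

A: The saddle point and the minima on both sides were optimised at B3LYP-D3(BJ)/def2-SVP in the gas phase. Every other level here is a single point on those geometries.

B: Then three questions about this one saddle point. How high is the barrier on each level? What is the energy of the whole step on each? And how far does each single point stand from the geometry's own level?

A: For the energies, unless something else is named, barriers are counted from the reactant at its lowest located minimum and given in electronic energy, in the gas phase, at B3LYP-D3(BJ)/def2-SVP. The step faces an 8.6 kcal/mol barrier at B3LYP-D3(BJ)/def2-SVP in the gas phase, in electronic energy, above the reactant at its lowest located minimum.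

B: And the single points, taken one functional and one basis set after another?

A: The calculation gives a 7.9 kcal/mol barrier at B3LYP/6-31G(d)//B3LYP-D3(BJ)/def2-SVP in the gas phase, in electronic energy, above the reactant at its lowest located minimum. The next single point carries a 7.1 kcal/mol barrier at B3LYP-D3(BJ)/6-31G(d)//B3LYP-D3(BJ)/def2-SVP in the gas phase, in electronic energy, above the reactant at its lowest located minimum. Then comes an 8.4 kcal/mol barrier at ωB97X-D/6-311+G(d,p)//B3LYP-D3(BJ)/def2-SVP in the gas phase, in electronic energy, above the reactant at its lowest located minimum, out of turn, so let me put the remaining one beside it: the step also shows a 9.5 kcal/mol barrier at B3LYP-D3(BJ)/def2-TZVP//B3LYP-D3(BJ)/def2-SVP in the gas phase, in electronic energy, above the reactant at its lowest located minimum.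

B: Now the reaction energies, from the geometry's own level onward, in a cleaner order please.

A: The step comes to a reaction energy of -44.6 kcal/mol at B3LYP-D3(BJ)/def2-SVP in the gas phase, in electronic energy, between the reactant and the product, each at its lowest located minimum. The first single point has a reaction energy of -45.8 kcal/mol at B3LYP/6-31G(d)//B3LYP-D3(BJ)/def2-SVP in the gas phase, in electronic energy, between the reactant and the product, each at its lowest located minimum. Next stands a reaction energy of -47.0 kcal/mol at B3LYP-D3(BJ)/6-31G(d)//B3LYP-D3(BJ)/def2-SVP in the gas phase, in electronic energy, between the reactant and the product, each at its lowest located minimum. Then comes a reaction energy of -40.9 kcal/mol at B3LYP-D3(BJ)/def2-TZVP//B3LYP-D3(BJ)/def2-SVP in the gas phase, in electronic energy, between the reactant and the product, each at its lowest located minimum. The remaining single point carries a reaction energy of -50.1 kcal/mol at ωB97X-D/6-311+G(d,p)//B3LYP-D3(BJ)/def2-SVP in the gas phase, in electronic energy, between the reactant and the product, each at its lowest located minimum.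

B: Back to the barrier, then. How far does each single point stand from the geometry's own level, beginning with the first?

A: Going from B3LYP-D3(BJ)/def2-SVP to B3LYP/6-31G(d)//B3LYP-D3(BJ)/def2-SVP, in electronic energy in the gas phase, moves the barrier, counted from the reactant at its lowest located minimum, by 0.7 kcal/mol: the two values count as about the same.

B: The second?

A: Going from B3LYP-D3(BJ)/def2-SVP to B3LYP-D3(BJ)/6-31G(d)//B3LYP-D3(BJ)/def2-SVP, in electronic energy in the gas phase, lowers the barrier, counted from the reactant at its lowest located minimum, by 1.5 kcal/mol.

B: The third?

A: Going from B3LYP-D3(BJ)/def2-SVP to B3LYP-D3(BJ)/def2-TZVP//B3LYP-D3(BJ)/def2-SVP, in electronic energy in the gas phase, moves the barrier, counted from the reactant at its lowest located minimum, by 0.9 kcal/mol: the two values count as about the same.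

B: And the remaining one?

A: Going from B3LYP-D3(BJ)/def2-SVP to ωB97X-D/6-311+G(d,p)//B3LYP-D3(BJ)/def2-SVP, in electronic energy in the gas phase, moves the barrier, counted from the reactant at its lowest located minimum, by 0.2 kcal/mol: the two values count as about the same.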